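Start with the drawing, since that is what a chemist planning this step has in hand: `OC[c:5]1nc[cH:7][n:6][n:4]1.CC(C)(OC(F)(F)F)[C:2]#[CH:3]>>CC(C)(OC(F)(F)F)[c:2]1[cH:7]cn[c:5](CO)[cH:3]1.[N:6]#[N:4]`. A hydroxymethyl group sits on C5 of the six-membered ring, and C5 has a ring nitrogen on each side, N4 and one more. C7 carries a hydrogen, and its neighbours are N6 and a ring carbon that also carries a hydrogen. N4 and N6 are bonded to each other. On the alkyne, C2 carries a tertiary carbon with two methyl groups and a trifluoromethoxy group, while C3 carries a hydrogen. Partner A is `OC[c:5]1nc[cH:7][n:6][n:4]1`, which bears N4, C5, N6 and C7, and partner B is `[CH:3]#[C:2]C(C)(C)OC(F)(F)F`, which bears C2 and C3.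

As drawn, from left to right, this step is a Diels-Alder reaction of a triazine or pyridazine with an alkyne in which dinitrogen leaves in the same kinetic step. From the saddle point the path followed at this level leads down to the aromatic ring and dinitrogen and passes the bicyclic adduct's geometry without stopping at a minimum.

Two bonds have to form, C5-C3 and C7-C2, and two have to break, C5-N4 and N6-C7. In the new ring, C3 stands between C2 and C5, so one ring carbon separates the tertiary carbon from the hydroxymethyl group. That leaves plain questions. Which partner gives electrons? Does one new bond run ahead of the other? Do the ring bonds start to go while the new bonds are still forming?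

Take the electrons and the orbitals of the two partners. The gap from the HOMO of partner B to the LUMO of partner A at B3LYP-D3(BJ)/def2-SVP, 5.3 eV, is smaller than the gap from the HOMO of partner A to the LUMO of partner B at B3LYP-D3(BJ)/def2-SVP, 7.2 eV. A count of charge and progress needs a definition: by bond order is meant the Wiberg bond order in the IAO basis, by charge the IAO charge, at B3LYP-D3(BJ)/def2-SVP. At the saddle point, partner B has given up 0.05 e of charge at the transition state.

Now the geometry. The saddle point, with a single imaginary frequency of 485i cm-1, has lengths of 2.13 Å for C5-C3 and 2.21 Å for C7-C2 and 1.39 Å for C5-N4 and 1.38 Å for N6-C7 at the transition state. The two ring bonds started out with C5-N4 at 1.33 Å at the reactant end of the path and N6-C7 at 1.33 Å. For the new bonds, C5-C3 has made 25% of its change in bond order at the transition state, and C7-C2 has made 23% of its change in bond order. For the ring bonds, C5-N4 has made 17% of its change in bond order, and N6-C7 has made 16% of its change in bond order. Along the path C5-C3 and C7-C2 change together, and along the path C5-N4 and N6-C7 change together. How do the two pairs relate? The path runs in two stages through a single transition state, with no minimum between them, and along the path C5-C3 changes before N6-C7. What is actually moving at the top? C5-C3 makes up 52% of the stretching of the four forming and breaking bonds in the imaginary mode, and C7-C2 makes up 45% of the stretching of the four forming and breaking bonds in the imaginary mode. Where does that place the saddle point between the two ends? On average the four forming and breaking bonds stand at 20% of their change in bond order at the transition state, and the transition state is early.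

Last come the questions any chemist planning this step asks: how high, and where does it end? Unless the sentence names something else, read every energy as free energy (harmonic, 1 atm) at ωB97X-D/def2-SVP on geometries from B3LYP-D3(BJ)/def2-SVP in the gas phase and every barrier as measured from the complex of the two partners. The calculation gives a barrier of 32.1 kcal/mol at ωB97X-D/def2-SVP//B3LYP-D3(BJ)/def2-SVP in the gas phase, in free energy (harmonic, 1 atm), above the complex of the two partners. The step ends with a reaction energy of -94.8 kcal/mol at ωB97X-D/def2-SVP//B3LYP-D3(BJ)/def2-SVP in the gas phase, in free energy (harmonic, 1 atm), between the minima at the two ends of the path.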